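Looking at what sits on the reacting atoms in `O=[S@@:9]1[CH2:5][CH:1]=[CH:4][CH2:2][O:8]1>>O=[S:9]=[O:8].[CH2:5]=[CH:1][CH:4]=[CH2:2]`, S9 carries an unlabelled oxygen by a double bond, and C5 and C2 are methylene groups, each next to one carbon of the C1-C4 double bond.

The step drawn here, read from left to right, is a retro-hetero-Diels-Alder loss of sulfur dioxide from a sultine to a diene.

The left side is a six-membered ring, running S9, C5, C1, C4, C2, O8 and back to S9. O8 is the ring oxygen, bonded to S9 and C2. S9 is a stereocentre as drawn. C1 and C4 carry one hydrogen each. The right side holds two separate molecules. One is sulfur dioxide, made up of S9, O8 and the unlabelled oxygen. The other is the open-chain diene, with C5 and C2 as its terminal methylene carbons and C1 and C4 as its inner carbons. Two bonds break: C5-S9 and C2-O8. On the product side, C5-C1 rises to a double bond, C4-C2 rises to a double bond, and O8-S9 rises to a double bond. C1-C4 drops to a single bond.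

One set of geometries, optimised at B3LYP-D3(BJ)/def2-SVP, serves both levels; electronic energies in the gas phase are used throughout; reaction energies are differences between the separate, relaxed molecules of the two sides. From B3LYP-D3(BJ)/def2-SVP to ωB97M-V/def2-TZVP this step's reaction energy goes from 14.4 kcal/mol to 8.8 kcal/mol: the reaction energy shifts by -5.6 kcal/mol. Over 326 counted steps of this class, shifts run from -6.9 kcal/mol to -4.1 kcal/mol in eight cases of ten, with a median of -5.8 kcal/mol; this step is among those counted and lies inside that span. As to a further step of the class, the reaction energy at ωB97M-V/def2-TZVP is estimated as the one at B3LYP-D3(BJ)/def2-SVP less 5.8 kcal/mol; 1.7 kcal/mol is the margin, that span's farthest reach from its median; it is the shift's spread that the margin measures: how near either level comes to the true value is another matter. For this step the rule yields 14.4 kcal/mol less 5.8 kcal/mol, that is 8.6 kcal/mol; the value computed at ωB97M-V/def2-TZVP is 8.8 kcal/mol; the two values lie 0.2 kcal/mol apart, inside the margin.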